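Start with the bonds in `CCC/[CH:2]=[CH:6]/[C:1](C)=[N+:8]=[N-:9]>>CCC[C@H:2]1[CH:6]=[C:1](C)[N:8]=[N:9]1`. C2-N9 is the new bond, the one that has to be made. C2-C6 drops to a single bond, C6-C1 rises to a double bond, and C1-N8 drops to a single bond. N8-N9 is drawn double on both sides, and no bond is drawn as breaking. The propyl chain stays on C2 and the methyl group stays on C1. On the left stands an open chain; on the right stands a five-membered ring with two neighbouring nitrogens.

The step drawn here, read from left to right, is a 1,5-electrocyclisation of a vinyldiazo compound to a 3H-pyrazole.

Anyone planning to make this ring asks a plain question: how high is the barrier? Behind it sit others. When somebody quotes "the barrier", which energy do they mean? Does the figure move once vibrations and heat are brought in? Does the choice of standard state matter for a step in which one molecule goes to one molecule?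

What follows is electronic energy at ωB97M-V/def2-TZVP on geometries from B3LYP-D3(BJ)/def2-SVP in the gas phase, with each barrier counted from the reactant at its lowest located minimum, wherever nothing else is named.

The starting figure from the calculation is a barrier that comes to 25.0 kcal/mol above the reactant at its lowest located minimum, in electronic energy at ωB97M-V/def2-TZVP//B3LYP-D3(BJ)/def2-SVP in the gas phase. Vibrations are the next thing to bring in. The zero-point correction leaves the step with a barrier that comes to 24.0 kcal/mol above the reactant at its lowest located minimum, in electronic energy with zero-point energy at ωB97M-V/def2-TZVP//B3LYP-D3(BJ)/def2-SVP in the gas phase. Heat comes next, and the enthalpy gives a barrier that comes to 23.4 kcal/mol above the reactant at its lowest located minimum, in enthalpy at ωB97M-V/def2-TZVP//B3LYP-D3(BJ)/def2-SVP in the gas phase. The level that supplied the geometries can be asked the same thing. Going from electronic energy to enthalpy at B3LYP-D3(BJ)/def2-SVP in the gas phase lowers the barrier, counted from the reactant at its lowest located minimum, by 1.6 kcal/mol.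

The figure a synthetic chemist usually wants is the free one. It is the gap between the saddle point and the starting molecule once heat and disorder are both counted, and it goes into the rate of a step. With every vibration treated as harmonic, the step has a barrier that comes to 24.6 kcal/mol above the reactant at its lowest located minimum, in free energy (harmonic, 1 atm) at ωB97M-V/def2-TZVP//B3LYP-D3(BJ)/def2-SVP in the gas phase. Give the low modes their own treatment and the step has a barrier that comes to 24.6 kcal/mol above the reactant at its lowest located minimum, in free energy (low modes after Grimme, 1 atm) at ωB97M-V/def2-TZVP//B3LYP-D3(BJ)/def2-SVP in the gas phase. The last choice on this list is the standard state, and that change brings a barrier that comes to 24.6 kcal/mol above the reactant at its lowest located minimum, in free energy (low modes after Grimme, 1 M) at ωB97M-V/def2-TZVP//B3LYP-D3(BJ)/def2-SVP in the gas phase.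

That leaves the question of where the step leads. The ring closure shows a reaction energy that comes to -16.3 kcal/mol between the minima at the two ends of the path, in electronic energy at ωB97M-V/def2-TZVP//B3LYP-D3(BJ)/def2-SVP in the gas phase. The step shows a reaction energy that comes to -8.8 kcal/mol between the minima at the two ends of the path, in electronic energy at B3LYP-D3(BJ)/def2-SVP in the gas phase.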